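What can someone who sees only the structures say about the barrier and the transition state of this step, and how close does that come to the calculation?

Let us begin with what the forecaster could see, and what not. It could see the structures, the bonds that change, the level and the medium, and it could see no number of the calculation. Here is what it had in front of it: `C[C:8](C)=[N+:5]=[N-:3].Brc1ccc(C[C:7]#[CH:2])cc1>>C[C:8]1(C)[N:5]=[N:3][CH:2]=[C:7]1Cc1ccc(Br)cc1`. As drawn, from left to right, this step is a 1,3-dipolar cycloaddition of a diazo compound to an alkyne. Partner A is `C[C:8](C)=[N+:5]=[N-:3]`, which bears N3, N5 and C8, and partner B is `[CH:2]#[C:7]Cc1ccc(Br)cc1`, which bears C2 and C7.

Read the drawing atom by atom. C8 carries two methyl groups and is bonded to N5, which is bonded to the end nitrogen N3. In partner B the triple bond joins C7 to the terminal carbon C2, and C7 carries the methylene that links it to the bromophenyl ring. Two bonds form, C8-C7 and N3-C2. The product carries a five-membered ring. In that product C8-N5 is drawn single, while N5-N3 and C7-C2 are drawn double.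

The forecaster reasoned that the two methyl groups pushed electron density into C8 and made it the nucleophilic end of the dipole. The forecaster judged the pairing of C8 with the substituted carbon C7 to be electronically mismatched. The forecaster assumed that the methylene would insulate the triple bond from the bromophenyl ring. It concluded that the mismatch and the unactivated alkyne would push the barrier up. The forecaster reasoned that C8-C7 should be shorter than N3-C2 at the transition state, because C8 was the nucleophilic end and carbon-carbon overlap was larger. It thought the substituted end of the alkyne would keep C8-C7 from being very short. The forecaster expected a strongly exothermic reaction, and it concluded that the transition state would sit early on the path with both forming bonds still long.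

Now the calculation, taken one question at a time. In the calculation, the path has a single stage. The optimised structure has a C8-C7 distance of 2.33 Å at the transition state. The forecast of 2.30 Å for C8-C7 turned out 0.03 Å too short, which counts as a hit. The other forming bond stands at an N3-C2 distance of 2.27 Å. The forecast of 2.40 Å for N3-C2 turned out 0.13 Å too long, which counts as a hit. But the guess that C8-C7 would be shorter than N3-C2 at the transition state did not hold. For comparison, the finished ring has a C8-C7 distance of 1.51 Å at the product end of the path and an N3-C2 distance of 1.43 Å.

Next come bond orders and charges: the charges are IAO charges and the bond orders are of Wiberg's kind, in the IAO basis, at B3LYP-D3(BJ)/def2-SVP. The bond order of C8-C7 at the transition state, 0.27, and that of N3-C2, 0.27, are about the same. Inside the partners the calculation has a bond order of 1.28 for C8-N5 at the transition state, a bond order of 2.56 for C7-C2 and a bond order of 2.27 for N5-N3. C8-C7 has made 28% of its change in bond order, and N3-C2 has made 24% of its change in bond order. The two forming bonds have made 26% of their change in bond order on average. The same structure carries a synchronicity of 0.94 at the transition state. As to the position of the transition state on the path, the blind forecast that the transition state would be early holds: the transition state is early.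

Turn now to charge. Partner A has given up 0.12 e of charge at the transition state, and partner B has taken up 0.12 e of charge at the transition state. Which pair of frontier orbitals lies closer? The gap from the HOMO of partner B to the LUMO of partner A at B3LYP-D3(BJ)/def2-SVP, 5.6 eV, is larger than the gap from the HOMO of partner A to the LUMO of partner B at B3LYP-D3(BJ)/def2-SVP, 4.7 eV.

Energies come next. The setting, unless another is named: electronic energy, ωB97M-V/def2-TZVP//B3LYP-D3(BJ)/def2-SVP, the gas phase, with a barrier measured from the complex of the two partners. What does it cost to bring the partners into shape? The electronic distortion energy of partner B at B3LYP-D3(BJ)/def2-SVP in the gas phase, 11.0 kcal/mol, is smaller than that of partner A, 15.7 kcal/mol. Once they are in that shape, the two partners meet with an electronic interaction energy of -17.3 kcal/mol between the two distorted partners at the transition state at B3LYP-D3(BJ)/def2-SVP in the gas phase. Across the whole step the calculation reports a -54.5 kcal/mol reaction energy at ωB97M-V/def2-TZVP//B3LYP-D3(BJ)/def2-SVP in the gas phase, in electronic energy, between the minima at the two ends of the path.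

And how high is the climb? One set of structures, the saddle point and the minima on both sides as optimised at B3LYP-D3(BJ)/def2-SVP, gives a barrier in electronic energy above the complex of the two partners in the gas phase of 17.8 kcal/mol at B3LYP-D3(BJ)/def2-SVP, 16.6 kcal/mol at B3LYP-D3(BJ)/6-31G(d), 19.2 kcal/mol at M06-2X/6-31G(d), 20.8 kcal/mol at M06-2X/def2-TZVP and 19.2 kcal/mol at ωB97M-V/def2-TZVP. The blind forecast of 20.0 kcal/mol for the barrier in electronic energy above the complex of the two partners at ωB97M-V/def2-TZVP//B3LYP-D3(BJ)/def2-SVP in the gas phase turned out 0.8 kcal/mol too high, which counts as a hit.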